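`CC(C)/[C:8](C)=[S+:4]/[O-:2].N#C[C:7]#[C:1]C#N>>CC(C)[C@@:8]1(C)[S:4][O:2][C:1](C#N)=[C:7]1C#N`

`C/[C:8](c1c(F)c(F)c(F)c(F)c1F)=[S+:4]\[O-:2].N#C[C:7]#[C:1]C#N>>C[C@@:8]1(c2c(F)c(F)c(F)c(F)c2F)[S:4][O:2][C:1](C#N)=[C:7]1C#N`

The two reactions shown share their class: either one, taken from left to right as drawn, is a 1,3-dipolar cycloaddition of a sulfine (a thiocarbonyl oxide) to an alkyne.

The isopropyl member carries an isopropyl group on C8 and the pentafluorophenyl member carries a pentafluorophenyl group there; that is the one change between the two reactions. On the left-hand side of each stand two molecules. One is the sulfine, in which C8 bears a methyl group and the varied group and is doubly bonded to S4; S4 carries a formal positive charge, and O2, singly bonded to S4, carries a formal negative charge. The other is the alkyne, whose triple bond C7-C1 has a cyano group at each end. On the right-hand side of each stands one neutral molecule, with a ring of five atoms that runs from C8 through S4, O2, C1 and C7 back to C8. Two bonds are new on that side in both members: C8-C7 forms and O2-C1 forms. No pair of atoms bonded on the left-hand side is left unbonded on the right-hand side, but C8-S4 drops to a single bond, and C7-C1 is a double bond there. The formal charges on S4 and O2 are gone. The varied group stands directly on C8 on both sides. C8 is an atom whose bonds change: on the left-hand side it is the carbon end of the double bond C8-S4, and on the right-hand side it is the ring atom joined to both S4 and C7.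

Right-hand side less left-hand side, taken between the separate, relaxed molecules of the two sides: that is either member's reaction energy; what is compared throughout is the electronic reaction energy in the gas phase; the same structures, those optimised at B3LYP-D3(BJ)/def2-SVP, are used at both levels; lower means more negative or less positive, and a lower member is named only where the two differ by more than 1.0 kcal/mol.

The reaction energies at B3LYP-D3(BJ)/def2-SVP are -58.3 kcal/mol (the isopropyl member) and -53.0 kcal/mol (the pentafluorophenyl member), so that the isopropyl member lies 5.3 kcal/mol lower.

The isopropyl member has a reaction energy of -41.3 kcal/mol at B3LYP-D3(BJ)/def2-TZVP, the pentafluorophenyl member one of -36.1 kcal/mol; the isopropyl member's reaction energy is the lower of the two, by 5.2 kcal/mol.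

Subtracting the isopropyl member's reaction energy from the pentafluorophenyl member's gives the energy of a formal exchange: the pentafluorophenyl member's reaction forwards, the isopropyl member's backwards.

From B3LYP-D3(BJ)/def2-SVP to B3LYP-D3(BJ)/def2-TZVP, +17.0 kcal/mol is the shift of the isopropyl member's reaction energy and +16.9 kcal/mol that of the pentafluorophenyl member's; the difference between the two changes by 0.1 kcal/mol, from +5.3 kcal/mol to +5.2 kcal/mol.

In this class, where 566 pairs of 461 reactions are counted, signs aside, the median is 18.9 kcal/mol for a reaction energy's shift and 0.6 kcal/mol for a difference's change, and 1.3 kcal/mol bounds the change in eight pairs out of ten; a lower member can be named at B3LYP-D3(BJ)/def2-SVP in 435 pairs: at B3LYP-D3(BJ)/def2-TZVP the same member is lower in 389, the other in none, and the call is too close in 46; this pair was itself counted.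

Given a further pair from this class, the difference at B3LYP-D3(BJ)/def2-SVP is kept as the estimate at B3LYP-D3(BJ)/def2-TZVP, with 1.3 kcal/mol either way covering eight cases out of ten; in 389 of the 435 ranked pairs the lower member stays the same; for a single reaction energy the median shift is 18.9 kcal/mol, two times the difference's 0.6 kcal/mol or more; the counts compare one setting with the other and give no verdict on either level.

This pair: a change of 0.1 kcal/mol in the difference, within the 1.3 kcal/mol that covers eight pairs in ten; the ranking is the same both times: the isopropyl member lies lower at B3LYP-D3(BJ)/def2-SVP and at B3LYP-D3(BJ)/def2-TZVP.

How often such an estimate holds was counted on some computed cases of the class; for further cases it may hold less often.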